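Let's begin with the ring of five reacting atoms in which the bonds change at the transition state, and you find those atoms in the reaction as drawn: `O=[N+]([O-])c1cccc([N:2]=[N+:6]=[N-:8])c1.NC(=O)[CH:5]=[CH2:4]>>NC(=O)[C@@H:5]1[N:2](c2cccc([N+](=O)[O-])c2)[N:6]=[N:8][CH2:4]1`.

Which five are they? Three come from the azide `[N-:8]=[N+:6]=[N:2]c1cccc([N+](=O)[O-])c1`: the chain N2, N6, N8, with N2 attached to the benzene ring. The other two come from the alkene of the acrylamide `[CH2:4]=[CH:5]C(N)=O`: C5 and C4.

Now read each partner on its own. In the azide, N6 is drawn with a formal positive charge and N8 with a formal negative charge, while N2 and N8 are the two ends of the chain. The benzene ring also carries a nitro group, meta to N2. And the alkene? C4 is a methylene end, and C5 bears one hydrogen and the amide group.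

Where does each end of the chain go? Look at the product, `NC(=O)[C@H:5]1[CH2:4][N:8]=[N:6][N:2]1c1cccc([N+](=O)[O-])c1`. As drawn, it is a five-membered ring of three nitrogens and two carbons, running N2, N6, N8, C4, C5 and back to N2. You can see that the nitrogen bearing the aryl group is now bonded to the carbon bearing the amide group, and the terminal nitrogen is bonded to the methylene carbon.

How many new bonds is that? Two: N2-C5 forms and N8-C4 forms. What gives way on the other side? C5-C4 drops to a single bond, and N2-N6 drops to a single bond. N8-N6 is drawn as a double bond on both sides of the arrow. The nitro and amide groups are drawn the same on both sides, and the formal charges of the azide chain are gone from the product. C5 now has four different neighbours, and the product is drawn with one configuration there.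

So how high is the pass to this ring?

No structure was relaxed in a solvent: each number there rests on single points at the gas-phase geometries and is set against the gas phase; energies are electronic, at B3LYP-D3(BJ)/def2-SVP, the barrier counted from the complex of the two partners; 0.5 kcal/mol or less counts as about the same.

For the closure of this ring, the calculation gives a barrier of 18.9 kcal/mol in the gas phase.

Acetonitrile lowers the barrier by 0.8 kcal/mol in the conductor-like model and lowers it by 1.6 kcal/mol in SMD.

Toluene lowers the barrier by 0.4 kcal/mol in the conductor-like model and lowers it by 1.3 kcal/mol in SMD: the first counts as about the same as in the gas phase.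

Between the two solvents in the conductor-like model the barrier differs by 0.4 kcal/mol, which counts as about the same.

The charges are IAO charges.

The labelled atoms are the three azide nitrogens N2, N6 and N8 and the alkene carbons C4 and C5: N2-C5 and N8-C4 form at them, and N2-N6 and C5-C4 drop to single bonds.

Signs aside, the labelled atoms bear 0.26 e less charge at the transition state than at the reactant end of the path.

Of every 100 steps computed alike whose labelled atoms bear over 0.10 e less charge, signs aside, at the transition state, acetonitrile in the conductor-like model lowers the barrier in 31, leaves it about the same in 37 and raises it in 32: this step is one of the 31 with the lower barrier; in SMD acetonitrile lowers this step's barrier.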